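In `C/[C:7](N)=[N:9]\[CH:1]=[CH:6]\C>>C[C:7]1(N)[N:9]=[CH:1][CH:6]1C`, what has to be made and broken, how high is the barrier, and what margin do I keep on a further step of this kind?

The bond to be made is C7-C6, between the two ends of the chain; C1-C6 and C7-N9 each drop to a single bond, and C1-N9 rises to a double bond. The steps classed with this one are steps that start from one molecule, taken from a public data set and computed anew; they share one pattern of bonds with it: a carbon-carbon bond forms, a carbon-nitrogen single bond becomes a double bond, a carbon-carbon double bond becomes a single bond and a carbon-nitrogen double bond becomes a single bond. Membership goes by the changing bonds and by which of them share an atom, not by what else the molecule bears; the largest member has 10 non-hydrogen atoms.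

Look at the reactant `C/[CH:6]=[CH:1]/[N:9]=[C:7](\C)N` as drawn. It is an open chain with the reacting atoms in the order C7, N9, C1, C6. C7 carries a methyl group and an amino group and has no hydrogen. N9 is bonded to C7 and C1 alone. C1 carries one hydrogen, and C6 carries one hydrogen and a methyl group. No atom bears a formal charge.

The new bond closes a four-membered ring in the product `C[CH:6]1[CH:1]=[N:9][C:7]1(C)N`, with C1-N9 as its one double bond. C7 is now a ring carbon with four single bonds, to N9, C6, its methyl group and its amino group, and C6 has four single bonds as well, to C1, C7, its methyl group and its hydrogen.

B3LYP-D3(BJ)/def2-SVP, gas phase, for energies, geometries and harmonic frequencies alike; in this class one molecule passes through the saddle point, and both barriers count from the minimum at the reactant end of the path. The zero-point energy is the vibrational energy left at absolute zero; the saddle point's share less the starting point's is added to the electronic barrier. This step has an electronic barrier of 41.0 kcal/mol; with zero-point energy it stands at 39.7 kcal/mol: a correction of -1.3 kcal/mol. 190 steps counted for the class: a median correction of -0.9 kcal/mol, four in five between -1.7 kcal/mol and -0.4 kcal/mol; this step's correction lies inside that range. On a further step of the class take 0.9 kcal/mol off the electronic barrier and keep a margin of 0.8 kcal/mol: that held in at least four of five counted steps. On this step the rule predicts 40.1 kcal/mol, the calculation finds 39.7 kcal/mol, 0.4 kcal/mol away, inside the margin.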